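`C[N-:1][N+:3]#[C:7]C(F)(F)F.C/[CH:9]=[CH:6]/C1CCC1`

The ring in which the bonds change has five atoms at the transition state: N1, N3 and C7 of `C[N-:1][N+:3]#[C:7]C(F)(F)F`, with C6 and C9 of `C/[CH:9]=[CH:6]/C1CCC1`. I read the atoms of that ring one by one. N1 carries a methyl group and a formal negative charge. N3 sits in the middle and carries a formal positive charge. C7 carries the trifluoromethyl group. On the other partner, C9 carries a methyl group and C6 carries the cyclobutyl ring.

N1 and C7 are the two ends of the three-atom unit. C6 and C9 are the two ends of the carbon-carbon double bond. There are two ways to pair these ends, and I take each in turn.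

One pairing is path 2: `C[N-:1][N+:3]#[C:7]C(F)(F)F.C/[CH:9]=[CH:6]/C1CCC1>>C[N:1]1[N:3]=[C:7](C(F)(F)F)[C@@H:6](C2CCC2)[C@@H:9]1C`. C7-C6 forms and N1-C9 forms. That gives `C[C@H:9]1[C@H:6](C2CCC2)[C:7](C(F)(F)F)=[N:3][N:1]1C`, with the methyl-bearing carbon C9 bonded to N1.

The other pairing is path 1: `C[N-:1][N+:3]#[C:7]C(F)(F)F.C/[CH:9]=[CH:6]/C1CCC1>>C[N:1]1[N:3]=[C:7](C(F)(F)F)[C@H:9](C)[C@H:6]1C1CCC1`. C7-C9 forms and N1-C6 forms. That gives `C[C@H:9]1[C:7](C(F)(F)F)=[N:3][N:1](C)[C@@H:6]1C1CCC1`, with the cyclobutyl-bearing carbon C6 bonded to N1.

The two paths use the same five atoms. They part only in which carbon goes to which end. On each path C6-C9 drops to a single bond. C7-N3 is drawn triple in the starting molecule and double in each product.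

I fix my terms now: charges are IAO charges and bond orders are Wiberg bond orders in the IAO basis, at B3LYP-D3(BJ)/def2-SVP. That leaves three questions. How far has each new bond come at the transition state? How high is each barrier? Where do the two transition states differ?

I follow path 2 now. C7-C6 stands at 23% of its change in bond order at the transition state of path 2, and N1-C9 stands at 19% of its change in bond order.

Path 1 gets the same look. C7-C9 stands at 25% of its change in bond order at the transition state of path 1, and N1-C6 stands at 15% of its change in bond order.

I note the position on the path as well: the transition state is early in both paths.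

Now the heights. I settle the convention once: unless something else is named, an energy here is an electronic energy at ωB97M-V/def2-TZVP on geometries from B3LYP-D3(BJ)/def2-SVP in the gas phase and a barrier is counted from the separated molecules. I put the two paths side by side, and the barrier in electronic energy above the separated molecules at ωB97M-V/def2-TZVP//B3LYP-D3(BJ)/def2-SVP in the gas phase on path 2, 6.4 kcal/mol, and that on path 1, 6.2 kcal/mol, are about the same. I take the gap directly: the barrier in electronic energy above the separated molecules at ωB97M-V/def2-TZVP//B3LYP-D3(BJ)/def2-SVP in the gas phase of path 1 and that of path 2 lie 0.2 kcal/mol apart, which counts as about the same. For the verdict, path 1 and path 2 lie too close to name a winner.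

What sets the two transition states apart? I start at the ends of the three-atom unit, where the two paths are about the same in the charge on C7 and the charge on N1, all at the transition state. That leaves the two carbons of the old double bond, and I read them path by path. Path 2 shows -0.14 e on C6 at the transition state of path 2 and -0.12 e on C9. Path 1 shows -0.13 e on C9 at the transition state of path 1 and -0.10 e on C6.

I move on to the far end of each path, the two products. There, the reaction energy in electronic energy between the separate, relaxed molecules of the two sides at ωB97M-V/def2-TZVP//B3LYP-D3(BJ)/def2-SVP in the gas phase on path 2, -75.8 kcal/mol, and that on path 1, -75.4 kcal/mol, are about the same.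

One look remains, at the same two transition states with the energy taken from the geometry calculation itself: the barrier in electronic energy above the separated molecules at B3LYP-D3(BJ)/def2-SVP in the gas phase on path 2, 1.2 kcal/mol, and that on path 1, 0.9 kcal/mol, are about the same.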